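`c1coc([C@@H:3]2[CH:7]=[CH:9][CH2:8][N:2]=[N:6]2)c1`

A: Start with the drawn ring. A furan ring is bonded to C3, and C3 also carries N6 and C7. Across the ring, N2 is bonded to C8, a methylene group, and C8 is bonded to C9. The carbon side of the ring holds the double bond C7-C9, and the nitrogen side holds the double bond N2-N6.

B: The ring has six atoms, and the furan ring is its one substituent. Which bonds are lost?

A: Two bonds break: C3-N6 and C8-N2. Dinitrogen leaves, and the four carbons stay behind as an open chain. In labels, the step is `c1coc([C@@H:3]2[CH:7]=[CH:9][CH2:8][N:2]=[N:6]2)c1>>c1coc(/[CH:3]=[CH:7]\[CH:9]=[CH2:8])c1.[N:6]#[N:2]`.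

B: And the bonds that stay but change their order?

A: C3-C7 rises to a double bond, and so does C9-C8. C7-C9 drops to a single bond. N2-N6 ends as the triple bond of dinitrogen. The carbon product is the diene `[CH2:8]=[CH:9]/[CH:7]=[CH:3]\c1ccco1`, with the furan ring on C3.

B: Which level gave the structures?

A: The saddle point and the minima on both sides were optimised at B3LYP-D3(BJ)/def2-SVP in the gas phase. Every other level here is a single point on those structures.

B: Then the open questions are plain. How high is the barrier at each level? How far does the number differ from one level to the next? And what is the reaction energy at each?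

A: Let us take the differences before the barriers. Unless something else is named, an energy here is an electronic energy at B3LYP-D3(BJ)/def2-SVP in the gas phase, and a barrier is counted from the reactant at its lowest located minimum.

B: Begin close to home. What does the dispersion term do to the barrier?

A: At B3LYP-D3(BJ)/def2-SVP, in electronic energy, the D3(BJ) dispersion term moves the barrier, counted from the reactant at its lowest located minimum, by 0.4 kcal/mol, which counts as about the same.

B: Now a change of basis set, at B3LYP-D3(BJ)/6-31G(d)?

A: In the calculation, going from B3LYP-D3(BJ)/def2-SVP to B3LYP-D3(BJ)/6-31G(d)//B3LYP-D3(BJ)/def2-SVP, in electronic energy in the gas phase, moves the barrier, counted from the reactant at its lowest located minimum, by 0.6 kcal/mol, which counts as about the same.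

B: Next, another functional and another basis set, at PBE0-D3(BJ)/def2-TZVP?

A: Here, going from B3LYP-D3(BJ)/def2-SVP to PBE0-D3(BJ)/def2-TZVP//B3LYP-D3(BJ)/def2-SVP, in electronic energy in the gas phase, raises the barrier, counted from the reactant at its lowest located minimum, by 2.9 kcal/mol.

B: And ωB97X-D/def2-SVP?

A: For this one, the calculation has it that going from B3LYP-D3(BJ)/def2-SVP to ωB97X-D/def2-SVP//B3LYP-D3(BJ)/def2-SVP, in electronic energy in the gas phase, raises the barrier, counted from the reactant at its lowest located minimum, by 6.3 kcal/mol.

B: Those are the differences. Now the barriers themselves, in that order.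

A: Keeping the structures of the saddle point and of the minima on both sides as B3LYP-D3(BJ)/def2-SVP gave them, the barrier in electronic energy above the reactant at its lowest located minimum in the gas phase is 7.6 kcal/mol at B3LYP-D3(BJ)/def2-SVP, 8.0 kcal/mol at B3LYP/def2-SVP, 6.9 kcal/mol at B3LYP-D3(BJ)/6-31G(d), 10.4 kcal/mol at PBE0-D3(BJ)/def2-TZVP and 13.9 kcal/mol at ωB97X-D/def2-SVP.

B: And the reaction energies, level by level, for the diene and dinitrogen?

A: The calculation starts with a reaction energy in electronic energy between the separate, relaxed molecules of the two sides at B3LYP-D3(BJ)/def2-SVP in the gas phase that comes to -39.7 kcal/mol. Next stands a reaction energy in electronic energy between the separate, relaxed molecules of the two sides at B3LYP/def2-SVP//B3LYP-D3(BJ)/def2-SVP in the gas phase that comes to -45.2 kcal/mol. Then comes a reaction energy in electronic energy between the separate, relaxed molecules of the two sides at B3LYP-D3(BJ)/6-31G(d)//B3LYP-D3(BJ)/def2-SVP in the gas phase that comes to -37.9 kcal/mol. Beside these stands a reaction energy in electronic energy between the separate, relaxed molecules of the two sides at PBE0-D3(BJ)/def2-TZVP//B3LYP-D3(BJ)/def2-SVP in the gas phase that comes to -35.5 kcal/mol. The list closes with a reaction energy in electronic energy between the separate, relaxed molecules of the two sides at ωB97X-D/def2-SVP//B3LYP-D3(BJ)/def2-SVP in the gas phase that comes to -35.4 kcal/mol. Outside that comparison, ωB97M-V/def2-TZVP, which benchmarks usually find more accurate, gives this step a reaction energy of -41.3 kcal/mol on the same geometries. ωB97M-V/def2-TZVP also gives this step a barrier of 12.7 kcal/mol, though there it is not clearly the better level.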